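`C[Se@@:2](=[O:5])[CH2:1]/[CH:7]=[CH:3]/c1ccccc1`

C3-O5 has to be made and C1-Se2 has to be broken in the step drawn as `C[Se@@:2](=[O:5])[CH2:1]/[CH:7]=[CH:3]/c1ccccc1>>C[Se:2][O:5][C@@H:3](c1ccccc1)[CH:7]=[CH2:1]`. The step drawn here, read from left to right, is a [2,3]-sigmatropic rearrangement of an allylic sulfoxide or selenoxide (the Mislow-Evans type). The molecule on the left is an allylic selenoxide, neutral as drawn. Its selenium, Se2, is drawn as a stereocentre and bears a methyl group, the oxygen O5 through a double bond, and the methylene carbon C1. C1 is joined to C7, and C7 is joined to C3 by a trans double bond; C7 and C3 each carry one hydrogen, and C3 also bears a phenyl ring. The molecule on the right is a neutral selenenate ester, with a methyl group and O5 as the two partners of Se2. Se2-O5 drops to a single bond. C3-C7 drops to a single bond as well, and C7-C1 rises to a double bond, which makes C7 and C1 a terminal vinyl group. Selenium is bound to C1 on the left, whereas oxygen is bound to C3 on the right, at the opposite end of the three-carbon chain. On the right, C3 is a drawn stereocentre, and its four partners are a hydrogen, the phenyl ring, O5 and C7. By reaction energy is meant the difference between the reactant and the product, each at its lowest located minimum; the comparison is of electronic energies in the gas phase; both levels are run on one set of geometries, from B3LYP-D3(BJ)/def2-SVP. For this step the calculation gives a reaction energy of -13.7 kcal/mol at B3LYP-D3(BJ)/def2-SVP and of -12.4 kcal/mol at ωB97M-V/def2-TZVP; that is a shift of +1.3 kcal/mol. Within the class, over 139 counted steps, the median shift is +8.8 kcal/mol, with eight of ten between +2.1 kcal/mol and +10.7 kcal/mol; among those counted, this step lies under that span. On a further step of the class, add 8.8 kcal/mol to its reaction energy at B3LYP-D3(BJ)/def2-SVP to estimate the one at ωB97M-V/def2-TZVP, usually to within 6.7 kcal/mol, as far as that span reaches from the median; such a margin covers the move from one level to the other and says nothing of the error left at the second. Applied to this step, the rule turns -13.7 kcal/mol into -4.9 kcal/mol (plus 8.8 kcal/mol); at ωB97M-V/def2-TZVP the calculation gives -12.4 kcal/mol, 7.5 kcal/mol away, outside the margin.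

How often such an estimate holds was counted on some computed cases of the class; for further cases it may hold less often.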